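A: Start with what is drawn. The reactant is `Cl[C:4]([CH2:5][O:7][CH:8]=[CH2:2])=[CH2:1]`. O7 links a vinyl group, C8 and C2, to a methylene carbon, C5. C5 is attached to C4, which bears the chlorine and a terminal methylene, C1.

B: And the product?

A: `Cl[C:4](=[CH2:5])[CH2:1][CH2:2][CH:8]=[O:7]`. An aldehyde sits at C8 with O7, and C4 still carries the chlorine. C2-C1 forms and O7-C5 breaks. C8-O7 rises to a double bond, C5-C4 rises to a double bond, C2-C8 drops to a single bond, and C4-C1 drops to a single bond.

B: So six atoms take part: C1, C4, C5, O7, C8 and C2. What did somebody expect who saw only these drawings?

A: The forecaster read it as a sigmatropic shift through a six-membered ring, expected to be a chair, with a single transition state and no intermediate. The chlorine was the only substituent to weigh. It sits on an atom that keeps its bonding partners, so the forecaster expected its influence to be slight, perhaps a small acceleration through inductive stabilisation of negative character that should build up in the allyl part.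

B: Where should the barrier come from, then?

A: From the parent ether. The forecaster saw no conjugating group and no donor on the vinyl carbon, so the unsubstituted value should govern, taken somewhat below its usual figure to allow for this functional with a small basis set.

B: And the geometry?

A: The forecaster expected the carbon-oxygen bond to be already substantially stretched and the new carbon-carbon contact to be still long. With the whole structure expected to lie between the two ends, the position was called central.

B: Now the calculation. Which level?

A: B3LYP-D3(BJ)/def2-SVP, gas phase. The reacting atoms form a ring of six atoms in a chair, and the path runs in one stage.

B: What are the distances at the saddle point?

A: This level gives C2-C1 at 2.28 Å and O7-C5 at 1.86 Å at the transition state. For reference, it gives O7-C5 at 1.41 Å at the reactant end of the path and C2-C1 at 1.54 Å at the product end of the path.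

B: What do the bond orders say about those two bonds?

A: C2-C1 has come 34% of the way from its reactant to its product Wiberg bond order at the transition state, and O7-C5 has come 49% of the way from its reactant to its product Wiberg bond order. The calculation also gives a mean progress of 42% over the two forming and breaking bonds (by Wiberg bond order) and a synchronicity of 0.81 at the transition state.

B: The forecaster spoke of charge building up. Is there anything on that?

A: For the oxygen this level gives an IAO charge of -0.32 e on O7 at the reactant end of the path and an IAO charge of -0.40 e on O7 at the transition state. For the methylene carbon that it leaves, there is an IAO charge of -0.04 e on C5 at the reactant end of the path and an IAO charge of -0.13 e on C5 at the transition state.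

B: And the energies?

A: At this level the climb comes out as a barrier of 28.9 kcal/mol in electronic energy above the reactant at its lowest located minimum. The whole step has a reaction energy of -18.7 kcal/mol in electronic energy.

B: Then take the guesses one by one. The barrier?

A: On the energy: the forecast of 27.0 kcal/mol for the barrier in electronic energy came out 1.9 kcal/mol too low, which counts as a hit.

B: The forming bond?

A: On that distance: the blind forecast of 2.25 Å for C2-C1 at the transition state came out 0.03 Å too short, which counts as a hit.

B: The breaking bond?

A: There, the forecast of 1.95 Å for O7-C5 came out 0.09 Å too long, which counts as a hit.

B: And where the transition state lies along the path?

A: On that point, the blind forecast that the transition state would be central holds: this is a central transition state.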